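A: Given `O=C(c1c(NC(=O)c2ccc(Cl)cc2)s[c:3]2[CH2:6]N(CCc12)C)N.c12ccccc2C([N:7]([O:1])C1=O)=O>>CN1[CH:6][c:3]2sc(NC(c3ccc(Cl)cc3)=O)c(C(=O)N)c2CC1.c1cccc2c1C(=O)[N:7](C2=O)[OH:1]`, the forecaster reasoned that C6 would be doubly activated.

B: As drawn, the step is a hydrogen atom transfer to the phthalimide N-oxyl radical. What did the forecaster have to go on?

A: The forecaster was given the structures, the changing bonds, the method and the questions, but no number.

B: What was meant to activate C6?

A: The forecaster thought that the amine lone pair could overlap with the developing radical center. It expected the electron-rich thiophene, with its amide nitrogen donor, to spread the spin further.

B: And what would that do to the bonds involved?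

A: The forecaster judged that the radical should be strongly stabilized. It expected the breaking carbon-hydrogen bond to be considerably weaker than an ordinary benzylic one. It also expected a comparatively strong oxygen-hydrogen bond in the product, and so an exothermic step.

B: How did it get from there to a barrier?

A: The forecaster reasoned that an electron-poor oxyl oxygen and an electron-rich amine-flanked carbon would make a polar match. Charge transfer should then stabilize the transition state and bring the barrier below that of a simple benzylic case. Partial cationic character would build on the nitrogen and C6.

B: Did anything count against that?

A: The forecaster argued that some attraction between the partners would be lost at the saddle point, and that this should raise the barrier a little. It assumed that the breaking bond could easily align with the nitrogen lone pair.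

B: And the geometry?

A: The forecaster reasoned that an exothermic step should give a somewhat early transition state. It expected C6-H6 to be stretched only moderately, and H6-O1 should be slightly longer than C6-H6.

B: What stands behind the computed values?

A: Geometries and energies stem from OrbMol v2 (a neural network potential). The potential aims to copy ωB97M-V with def2-TZVPD. A small network taught on like steps at the potential's target DFT level adjusted the electronic energies and left the geometries unchanged. Counting starts at the partners' complex, in gas-phase electronic energy.

B: How high does the barrier lie?

A: The calculation shows a 15.2 kcal/mol barrier. The blind forecast of 7.0 kcal/mol for the barrier proved 8.2 kcal/mol too low. Just one starting arrangement and conformer of the partners was followed.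

B: And the step as a whole?

A: It carries a -5.0 kcal/mol reaction energy between the path's two minima, with the products still together as one complex.

B: What of the breaking bond?

A: The optimised structures have a C6-H6 separation of 1.09 Å in the path's first minimum and C6-H6 at 1.22 Å at the transition state. The forecast of 1.25 Å for C6-H6 proved 0.03 Å too long.

B: What of C3-C6 and N7-O1?

A: The substrate side shows a C3-C6 distance of 1.51 Å at the reactant end of the path, C3-C6 at 1.46 Å at the saddle point and C3-C6 at 1.40 Å in the path's last minimum. The oxyl partner carries N7-O1 of length 1.25 Å at the reactant end, N7-O1 at 1.31 Å at the transition state and N7-O1 at 1.36 Å at the path's end.

B: And the bond that forms?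

A: That one appears with an H6-O1 separation of 0.98 Å at the path's product end and H6-O1 at 1.45 Å in the transition structure. The forecast of 1.31 Å for H6-O1 lay 0.14 Å too short. Zero-point energy is not part of the electronic energies, and a hydrogen moves in this step. The saddle point lies below the separated partners.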